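`CC[O:5][C@:6]1(COC(C)=O)[N:3]=[N:4]1`

The bonds to look at are C6-N3 and C6-N4 of `CC[O:5][C@:6]1(COC(C)=O)[N:3]=[N:4]1>>CC[O:5][C:6]COC(C)=O.[N:3]#[N:4]`. As drawn, from left to right, this step is a loss of dinitrogen from a diazirine to a carbene.

The reactant `CC[O:5][C:6]1(COC(C)=O)[N:3]=[N:4]1` is built on a three-membered ring of one carbon and two nitrogen atoms, with a double bond between the two nitrogens. In this ring, N3 and N4 are each bonded to C6 and to one another. C6 also carries two substituents. One is an ethoxy group, attached through its oxygen, O5. The other is a methylene group whose own oxygen is the alkoxy oxygen of an acetate ester. Two separate molecules stand on the product side. Both C6-N3 and C6-N4 are gone, and the drawing has no new bond between atoms that were unbonded in the reactant. N3 and N4 make up `[N:3]#[N:4]`, the dinitrogen molecule, with N3-N4 drawn as a triple bond where the ring has a double bond. The other product is the carbene `CC[O:5][C:6]COC(C)=O`, in which C6 has two neighbours, O5 and the methylene carbon.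

A reaction energy is the difference between the separate, relaxed molecules of the two sides; the energies are electronic, in the gas phase; both levels are run on one set of geometries, from B3LYP-D3(BJ)/def2-SVP. For this step the calculation gives a reaction energy of 4.6 kcal/mol at B3LYP-D3(BJ)/def2-SVP and of -2.9 kcal/mol at B3LYP-D3(BJ)/def2-TZVP: the reaction energy shifts by -7.5 kcal/mol; the reaction energy's sign turns between the two levels. Over 107 counted steps of this class, the shift has a median of -7.9 kcal/mol, eight of ten from -8.5 kcal/mol to -7.2 kcal/mol; among those counted, this step lies inside that span. On a further step of the class, the class's rule gives that step's reaction energy at B3LYP-D3(BJ)/def2-TZVP as the one at B3LYP-D3(BJ)/def2-SVP less 7.9 kcal/mol, allowing 0.7 kcal/mol, that span's farthest reach from its median; the margin is on the shift between the two levels alone, not on how accurate either level is. Worked on this step, 4.6 kcal/mol less 7.9 kcal/mol makes -3.3 kcal/mol, against -2.9 kcal/mol at B3LYP-D3(BJ)/def2-TZVP; the difference, 0.4 kcal/mol, is inside the margin.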